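One bond has to be made and one broken in `C[C:7](=[O:3])[C@H:2](c1cccnc1)[SiH:9](C)C>>C/[C:7]([O:3][SiH:9](C)C)=[CH:2]/c1cccnc1`: Si9-O3 forms and Si9-C2 breaks. The step drawn here, read from left to right, is a 1,3-shift of a silyl group from carbon to oxygen.

What does the reactant hold at its reacting atoms? It is a ketone. C7 is the carbonyl carbon: it carries a methyl group, a double bond to O3 and a single bond to C2. C2 bears one hydrogen, a pyridine ring and Si9, and with C7 as its fourth partner it is a stereocentre as drawn. The pyridine ring is joined to C2 through a ring carbon that is separated from the ring nitrogen by one further ring carbon. Si9 carries one hydrogen and two methyl groups besides C2.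

What happens at the silicon? Si9-C2 breaks and Si9-O3 forms: one bond is lost and one is new, both at Si9. The hydrogen and the two methyl groups remain on Si9 throughout.

What happens between the two carbons and the oxygen? C2-C7 rises to a double bond. C7-O3 drops to a single bond. The methyl group on C7 and the pyridine ring on C2 remain where they are.

What is new in the product? It is a silyl enol ether, in which O3 links C7 to Si9. C2 is now an alkene carbon and no longer a stereocentre. As drawn, the methyl group and the pyridine ring stand on opposite sides of the new double bond.

The geometries come from B3LYP-D3(BJ)/def2-SVP; the barriers, electronic energies in the gas phase, count from the reactant at its lowest located minimum. 35.0 kcal/mol at B3LYP-D3(BJ)/def2-SVP, 32.3 kcal/mol at ωB97M-V/def2-TZVP: this step's barrier moves by -2.7 kcal/mol between the two. The class's own record, 118 steps computed alike: a median move of -3.5 kcal/mol, eight of ten from -4.1 kcal/mol to -2.7 kcal/mol: this step lies at the upper edge of that span. A next step of this class computed alike: its barrier at B3LYP-D3(BJ)/def2-SVP plus the class's median, give or take 0.8 kcal/mol, is what to expect at ωB97M-V/def2-TZVP: it held in eight of ten or more of these steps. For this step the sum is 31.5 kcal/mol and the barrier at ωB97M-V/def2-TZVP 32.3 kcal/mol: 0.8 kcal/mol apart, within the allowance; without the median added the miss is 2.7 kcal/mol; this step is one of the 118 steps counted.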